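What happens to this molecule along the step `Fc1ccc(-c2ccc[n:6][c:1]2[N:2]=[N+:8]=[N-:9])cc1>>Fc1ccc(-c2ccc[n:6]3[n:9][n:8][n:2][c:1]23)cc1`, and how high is the climb?

Let us start with the bonds. One bond has to be made, N6-N9, between the ring nitrogen and the terminal nitrogen of the azide chain. Nothing in the drawing has to break. Other bonds stay in place and change their order. By bond order is meant the Wiberg bond order in the IAO basis. By that measure C1-N2 moves up and N8-N9 moves down. In Kekulé form, though, N8-N9 is drawn double on both sides, while C1-N2 rises to a double bond and N2-N8 and C1-N6 drop to single bonds.

Now read the structures, atom by atom. On the left stands a six-membered ring that holds N6, and C1 is its neighbour in that ring. The azide chain is bonded to C1 through N2. It runs on through N8, which carries the formal positive charge, to N9, which carries the formal negative charge. The ring carbon on the other side of C1 bears a fluorophenyl group, with the fluorine para to the bond between the two rings. That group has no bond on our list of changes. On the right, a five-membered ring of four nitrogens and one carbon is fused to the six-membered ring, and the drawing carries no formal charges at all.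

As drawn, from left to right, this step is an azide-tetrazole ring closure.

So what is open? How high does the path climb? Where on the path does the transition state lie? Does the path run in a single stretch, or does it break into stages? And how do its two ends compare in energy?

We need one convention for the energies. The level is B3LYP-D3(BJ)/def2-SVP in the gas phase and the energies are given in electronic energy, unless something else is named; a barrier is counted from the minimum at the reactant end of the path.

Now we can walk the path. The thing to watch is the new bond, N6-N9, with the energy beside it. Here is our opening stop. 3% into the stretch of the path in which the bonds change, the electronic energy at B3LYP-D3(BJ)/def2-SVP in the gas phase stands at 13.8 kcal/mol above the minimum at the reactant end of the path; N6-N9 is 2.44 Å long (bond order 0.09).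

Next, go to the top of the climb. How high is it? The climb comes out as a barrier of 19.4 kcal/mol in electronic energy above the minimum at the reactant end of the path at B3LYP-D3(BJ)/def2-SVP in the gas phase. Beside it stands a barrier of 19.6 kcal/mol in electronic energy above the minimum at the reactant end of the path at ωB97M-V/def2-TZVP//B3LYP-D3(BJ)/def2-SVP in the gas phase.

And where on the path does that summit lie? The transition state comes at 44% of the stretch of the path in which the bonds change. Judged by how far the bond changes have come, the transition state is early.

Does the path pause anywhere on the way, or does it come in stages? The path runs in one stage.

Stay with the new bond for a moment. At what point has it passed the middle of its change? N6-N9 is half changed at 60% of the stretch of the path in which the bonds change.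

Now go on to our closing stop, on the far side of the summit, and look at the same bond there. 96% into the stretch of the path in which the bonds change, the electronic energy at B3LYP-D3(BJ)/def2-SVP in the gas phase stands at 3.4 kcal/mol above the minimum at the reactant end of the path; N6-N9 is 1.45 Å long (bond order 1.08). The point at 96% of that stretch is not the path's end: its energy stands 5.0 kcal/mol above the minimum at the product end of the path. The calculation gives a reaction energy of -1.6 kcal/mol in electronic energy between the minima at the two ends of the path at B3LYP-D3(BJ)/def2-SVP in the gas phase.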